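Note to self on what "the barrier" means for one saddle point. Bonds to make in `C1CC[CH:7]=[N+:2]([O-:5])C1.FC(F)(F)[N:8]=[CH2:3]>>FC(F)(F)[N:8]1[O:5][N:2]2CCCC[C@@H:7]2[CH2:3]1`: C7-C3 and O5-N8. C7-N2 drops to a single bond. C3-N8 drops to a single bond. The nitrone partner is a six-membered ring. On the left, N2 carries the formal plus and O5 the formal minus; the other partner has a methylene end, C3, double-bonded to N8, and N8 bears the trifluoromethyl group. On the right both formal charges are gone and O5 is bonded to N2 and N8. The product has a five-membered ring fused to the old six-membered one.

As drawn, from left to right, this step is a 1,3-dipolar cycloaddition of a nitrone to an imine. This way round is one of two ways in which these two partners could add; calculation alone does not settle which way such partners take in an experiment. The transition state treated here is the exo one.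

How high is the barrier of this step? From which starting point is it counted, and how much does that choice move the number? With the geometries held, what do other levels give? Where does the step end up?

Conventions first: the level is ωB97M-V/def2-TZVP//B3LYP-D3(BJ)/def2-SVP in the gas phase, the energies are given in electronic energy and a barrier is counted from the separated molecules, unless something else is named. The calculation finds an 11.1 kcal/mol barrier above the separated molecules, in electronic energy at ωB97M-V/def2-TZVP//B3LYP-D3(BJ)/def2-SVP in the gas phase. The two partners also form a complex, and that minimum at the reactant end of the path is a starting point of its own. Counted from that complex, the step has a 22.6 kcal/mol barrier above the complex of the two partners, in electronic energy at ωB97M-V/def2-TZVP//B3LYP-D3(BJ)/def2-SVP in the gas phase. How far apart do the two zeros lie? Counted from the complex of the two partners the barrier in electronic energy at B3LYP-D3(BJ)/def2-SVP in the gas phase is 15.2 kcal/mol higher than counted from the separated molecules. Keep basis-set superposition in mind: with a double-zeta basis, partners that sit close use each other's basis functions, so the complex and the saddle point both come out a few kcal/mol too low relative to the separated molecules.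

Now the level of theory, with the separated molecules as the zero again. Keeping the structures of the saddle point and of the minima on both sides as B3LYP-D3(BJ)/def2-SVP gave them, the barrier in electronic energy above the separated molecules in the gas phase is 4.7 kcal/mol at B3LYP-D3(BJ)/def2-SVP, 9.4 kcal/mol at ωB97X-D/6-311+G(d,p), 5.8 kcal/mol at ωB97X-D/def2-SVP, 11.9 kcal/mol at ωB97X-D/def2-TZVP and 11.1 kcal/mol at ωB97M-V/def2-TZVP. Next come the shifts against the level that made the geometries. Set against B3LYP-D3(BJ)/def2-SVP, ωB97X-D/def2-SVP//B3LYP-D3(BJ)/def2-SVP raises the barrier, counted from the separated molecules, by 1.1 kcal/mol; both barriers are in electronic energy in the gas phase. Then, set against B3LYP-D3(BJ)/def2-SVP, ωB97X-D/6-311+G(d,p)//B3LYP-D3(BJ)/def2-SVP raises the barrier, counted from the separated molecules, by 4.7 kcal/mol; both barriers are in electronic energy in the gas phase. And for the remaining comparison, set against B3LYP-D3(BJ)/def2-SVP, ωB97X-D/def2-TZVP//B3LYP-D3(BJ)/def2-SVP raises the barrier, counted from the separated molecules, by 7.2 kcal/mol; both barriers are in electronic energy in the gas phase.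

Where does the step lead? The path has a reaction energy of 14.4 kcal/mol between the minima at the two ends of the path, in electronic energy at B3LYP-D3(BJ)/def2-SVP in the gas phase. The step has a reaction energy of 8.5 kcal/mol between the minima at the two ends of the path, in electronic energy at ωB97M-V/def2-TZVP//B3LYP-D3(BJ)/def2-SVP in the gas phase.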